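`FC(F)(F)/[CH:8]=[CH:6]/[CH:2]=[CH2:7].C/[CH:9]=[CH:3]/C=O`

A trifluoromethyl group sits on C8, a methyl group on C9 and a formyl group on C3, while C7 is a bare methylene end, in the step `FC(F)(F)/[CH:8]=[CH:6]/[CH:2]=[CH2:7].C/[CH:9]=[CH:3]/C=O>>C[C@@H:9]1[C@@H:8](C(F)(F)F)[CH:6]=[CH:2][CH2:7][C@H:3]1C=O`. In the molecule `[CH2:7]=[CH:2]/[CH:6]=[CH:8]/C(F)(F)F`, the four carbons C8, C6, C2 and C7 form an unbroken chain, with C8 and C7 as its two ends. In `C/[CH:9]=[CH:3]/C=O`, C3 and C9 are joined by the double bond, and each of them carries one of the two groups named. The drawn product shows what must change: C7-C3 forms and C8-C9 forms, closing a carbocycle of six atoms. C7-C2, C6-C8 and C3-C9 each drop to a single bond, and C2-C6 rises to a double bond. The step drawn here, read from left to right, is a Diels-Alder reaction.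

The saddle point and the minima on both sides were optimised at B3LYP-D3(BJ)/def2-SVP in gas phase. At the saddle point the reacting atoms form a ring of six atoms; the shape is endo, with formyl as the reference group, and s-cis. Every further level is a single point on these structures. Three questions are open. How high is the barrier at the level of the optimisation? What does each other level give for the barrier and for the reaction energy? How far does each barrier stand from the one at the level of the optimisation?

Unless the sentence names something else, read every energy as electronic energy at B3LYP-D3(BJ)/def2-SVP in the gas phase and every barrier as measured from the separated molecules. The calculation yields a 13.1 kcal/mol barrier at B3LYP-D3(BJ)/def2-SVP in the gas phase, in electronic energy, above the separated molecules, and beside it stands a -40.1 kcal/mol reaction energy at B3LYP-D3(BJ)/def2-SVP in the gas phase, in electronic energy, between the separate, relaxed molecules of the two sides.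

Two single-point levels come next, one functional with two basis sets: B3LYP/6-31G(d) and B3LYP/def2-SVP. With the first basis set the step has a 25.0 kcal/mol barrier at B3LYP/6-31G(d)//B3LYP-D3(BJ)/def2-SVP in the gas phase, in electronic energy, above the separated molecules, and its energy balance is a -29.6 kcal/mol reaction energy at B3LYP/6-31G(d)//B3LYP-D3(BJ)/def2-SVP in the gas phase, in electronic energy, between the separate, relaxed molecules of the two sides. From B3LYP-D3(BJ)/def2-SVP to B3LYP/6-31G(d)//B3LYP-D3(BJ)/def2-SVP the barrier, counted from the separated molecules, rises by 11.9 kcal/mol; both barriers are in electronic energy in the gas phase. The second basis set gives a 25.0 kcal/mol barrier at B3LYP/def2-SVP//B3LYP-D3(BJ)/def2-SVP in the gas phase, in electronic energy, above the separated molecules, paired with a -30.2 kcal/mol reaction energy at B3LYP/def2-SVP//B3LYP-D3(BJ)/def2-SVP in the gas phase, in electronic energy, between the separate, relaxed molecules of the two sides. From B3LYP-D3(BJ)/def2-SVP to B3LYP/def2-SVP//B3LYP-D3(BJ)/def2-SVP the barrier, counted from the separated molecules, rises by 11.9 kcal/mol; both barriers are in electronic energy in the gas phase.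

What do the two remaining levels, each with a functional of its own, give on the same structures? One of them assigns the step a 17.8 kcal/mol barrier at M06-2X/6-311+G(d,p)//B3LYP-D3(BJ)/def2-SVP in the gas phase, in electronic energy, above the separated molecules, paired with a -42.5 kcal/mol reaction energy at M06-2X/6-311+G(d,p)//B3LYP-D3(BJ)/def2-SVP in the gas phase, in electronic energy, between the separate, relaxed molecules of the two sides. From B3LYP-D3(BJ)/def2-SVP to M06-2X/6-311+G(d,p)//B3LYP-D3(BJ)/def2-SVP the barrier, counted from the separated molecules, rises by 4.7 kcal/mol; both barriers are in electronic energy in the gas phase. The other assigns it a 22.9 kcal/mol barrier at ωB97X-D/def2-TZVP//B3LYP-D3(BJ)/def2-SVP in the gas phase, in electronic energy, above the separated molecules, paired with a -40.2 kcal/mol reaction energy at ωB97X-D/def2-TZVP//B3LYP-D3(BJ)/def2-SVP in the gas phase, in electronic energy, between the separate, relaxed molecules of the two sides. From B3LYP-D3(BJ)/def2-SVP to ωB97X-D/def2-TZVP//B3LYP-D3(BJ)/def2-SVP the barrier, counted from the separated molecules, rises by 9.8 kcal/mol; both barriers are in electronic energy in the gas phase.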